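`N#CC[N:8]=[N+:6]=[N-:4].CC(=O)N(C)C[C:2]#[CH:3]`

The question is how high the barrier of this step is and on what that number depends. The azide nitrogen N8 carries a cyanomethyl group and N4 stands at the free end of the azide, with N6 between them. The alkyne carbon C2 carries a methylene group bound to the amide nitrogen, and C3 carries hydrogen. The reaction as drawn is `N#CC[N:8]=[N+:6]=[N-:4].CC(=O)N(C)C[C:2]#[CH:3]>>CC(=O)N(C)C[c:2]1[n:4][n:6][n:8](CC#N)[cH:3]1`. Two bonds form, N8-C3 and N4-C2. The product has a five-membered ring of three nitrogens and two carbons.

The step drawn here, read from left to right, is a 1,3-dipolar cycloaddition of an azide to an alkyne.

The forecaster reasoned that the groups on both partners should withdraw electrons only mildly. The forecaster thought the orbital match would be poor and the azide and alkyne would have to bend considerably. The cyanomethyl group should ease the climb slightly. The forecaster reasoned that trading two pi bonds for two sigma bonds should release energy. The new ring and the loss of the charge-separated azide should add to that gain.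

Energies are given in electronic energy at ωB97M-V/def2-TZVP//B3LYP-D3(BJ)/def2-SVP in the gas phase and a barrier is counted from the separated molecules, unless something else is named. The saddle point lies at a 17.6 kcal/mol barrier above the separated molecules, in electronic energy at ωB97M-V/def2-TZVP//B3LYP-D3(BJ)/def2-SVP in the gas phase. The blind forecast of 23.0 kcal/mol for the barrier in electronic energy above the separated molecules at ωB97M-V/def2-TZVP//B3LYP-D3(BJ)/def2-SVP in the gas phase lies 5.4 kcal/mol over the calculated value.

That bare number is only the start, and the first correction gives an 18.2 kcal/mol barrier above the separated molecules, in electronic energy with zero-point energy at ωB97M-V/def2-TZVP//B3LYP-D3(BJ)/def2-SVP in the gas phase. The enthalpy of activation is the heat content of the saddle point over that of the starting molecules, with vibrational and thermal energy counted in. Next comes an 18.0 kcal/mol barrier above the separated molecules, in enthalpy at ωB97M-V/def2-TZVP//B3LYP-D3(BJ)/def2-SVP in the gas phase. The step to free energy brings a 29.9 kcal/mol barrier above the separated molecules, in free energy (harmonic, 1 atm) at ωB97M-V/def2-TZVP//B3LYP-D3(BJ)/def2-SVP in the gas phase. The treatment of the low modes then gives a 31.3 kcal/mol barrier above the separated molecules, in free energy (low modes after Grimme, 1 atm) at ωB97M-V/def2-TZVP//B3LYP-D3(BJ)/def2-SVP in the gas phase. Changing the standard state gives a 28.0 kcal/mol barrier above the separated molecules, in free energy (harmonic, 1 M) at ωB97M-V/def2-TZVP//B3LYP-D3(BJ)/def2-SVP in the gas phase. The same change, applied to the low-mode treatment, gives a 29.4 kcal/mol barrier above the separated molecules, in free energy (low modes after Grimme, 1 M) at ωB97M-V/def2-TZVP//B3LYP-D3(BJ)/def2-SVP in the gas phase.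

From where is the barrier counted? The two partners can also start from their complex, the minimum at the reactant end of the path. From that zero the calculation has a 23.2 kcal/mol barrier above the complex of the two partners, in electronic energy at ωB97M-V/def2-TZVP//B3LYP-D3(BJ)/def2-SVP in the gas phase. The same saddle point also stands at a 24.2 kcal/mol barrier above the complex of the two partners, in free energy (low modes after Grimme, 1 atm) at ωB97M-V/def2-TZVP//B3LYP-D3(BJ)/def2-SVP in the gas phase. The gap between the two zeros is the next question.

Counted from the complex of the two partners the barrier in electronic energy at B3LYP-D3(BJ)/def2-SVP in the gas phase is 7.4 kcal/mol higher than counted from the separated molecules. The depth of the complex is no sharp number here: in a double-zeta basis close partners borrow each other's basis functions, and that lowers both the complex and the transition state by a few kcal/mol against the separated molecules.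

What remains is where the step leads. The step ends with a -77.7 kcal/mol reaction energy between the separate, relaxed molecules of the two sides, in electronic energy at ωB97M-V/def2-TZVP//B3LYP-D3(BJ)/def2-SVP in the gas phase. The blind forecast of -60.0 kcal/mol for the reaction energy in electronic energy between the separate, relaxed molecules of the two sides at ωB97M-V/def2-TZVP//B3LYP-D3(BJ)/def2-SVP in the gas phase lies 17.7 kcal/mol over the calculated value. The path comes to a -69.7 kcal/mol reaction energy between the minima at the two ends of the path, in electronic energy at ωB97M-V/def2-TZVP//B3LYP-D3(BJ)/def2-SVP in the gas phase. Another level gives a -68.4 kcal/mol reaction energy between the minima at the two ends of the path, in electronic energy at B3LYP-D3(BJ)/def2-SVP in the gas phase.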